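`C[C:3](C)=[C:1]([C:7](=O)CN)[NH2:5]`

Look at what sits around the reacting atoms on the board. C1 carries the amino group with N5, and it also carries the acyl group through the carbonyl carbon C7. C3, the other end of the carbon-carbon double bond, bears two methyl groups. Beyond the carbonyl, C7 holds a methylene group with a second amino group on it, and that arm has no label.

Here is the step we want to think through: `C[C:3](C)=[C:1]([C:7](=O)CN)[NH2:5]>>C[C:3](C)([C:7](=O)CN)[C-:1]=[NH2+:5]`.

What must move? We read the two sides against each other. The acyl group leaves C1 and ends up on C3, so C7-C3 is the new bond and C7-C1 breaks. C1-C3 drops to a single bond and C1-N5 rises to a double bond. On the right, C3 is bonded to four carbons: its two methyl groups, C7 and C1. The same side is drawn with a formal negative charge on C1 and a formal positive charge on N5. No second molecule is drawn, so the acyl group moves within one molecule, from C1 to the neighbouring C3. At the transition state three of the four labelled atoms form a ring, namely C7, C1 and C3, and C1-N5 lies outside it.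

What should we make of this before any energy goes on the board? From these structures one would expect the acyl group to slide across in one continuous motion. The forecaster assumed that no intermediate would appear on the way. The forecaster pictured C7 bridging C1 and C3, partly bonded to both. The forecaster reasoned that turning an enamine into a carbene should be strongly uphill despite the help of the amino group on C1. The forecaster reasoned that the new bond would form at a carbon already carrying two methyl groups, with no conjugation gained there. The forecaster inferred a figure for the barrier from these costs. The forecaster expected a late transition state, displaced toward the carbene because the step should be so endothermic. The forecaster reasoned that the bridge should be nearly symmetrical, with the two bonds changing together and neither leading.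

Now we turn to the calculation and agree on our conventions. What follows is electronic energy at B3LYP-D3(BJ)/def2-SVP in the gas phase wherever nothing else is named, with each barrier counted from the minimum at the reactant end of the path. Alongside that, the bond orders are of Wiberg's kind, in the IAO basis.

Where on the path does the summit stand? The transition state comes at 64% of the stretch of the path in which the bonds change. The atom to watch there is C7, held in the ring between C3 and C1. 64% into the stretch of the path in which the bonds change, the electronic energy at B3LYP-D3(BJ)/def2-SVP in the gas phase stands at 59.4 kcal/mol above the minimum at the reactant end of the path; C7-C3 is 1.77 Å long (bond order 0.59), C7-C1 is 1.82 Å long (0.53).

What does it cost to reach this arrangement? The calculation finds a barrier in electronic energy above the minimum at the reactant end of the path at B3LYP-D3(BJ)/def2-SVP in the gas phase that comes to 59.4 kcal/mol. Beside it we write a barrier in electronic energy above the minimum at the reactant end of the path at ωB97M-V/def2-TZVP//B3LYP-D3(BJ)/def2-SVP in the gas phase that comes to 57.6 kcal/mol.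

Now the height: the blind forecast of 45.0 kcal/mol for the barrier in electronic energy above the minimum at the reactant end of the path at B3LYP-D3(BJ)/def2-SVP in the gas phase was 14.4 kcal/mol too low. As for the place of the summit, the blind forecast that the transition state would be late does not hold: judged by how far the bond changes have come, the transition state is central.

We take the two bonds on C7 next. Do C7-C3 and C7-C1 change in step? C7-C3 reaches half of its change at 56% of the stretch of the path in which the bonds change, and C7-C1 reaches half of its change at 64% of that stretch. The blind forecast that the two bonds would change together along the path has the numbers leaning against it: they put C7-C3 ahead, though not by enough on every measure for a firm call.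

Now we walk on past the summit to the close of that stretch. Once more we look at the atoms around C7. 100% into the stretch of the path in which the bonds change, the electronic energy at B3LYP-D3(BJ)/def2-SVP in the gas phase stands at 47.6 kcal/mol above the minimum at the reactant end of the path; C7-C3 is 1.59 Å long (bond order 0.88), C7-C1 is 2.20 Å long (0.07). The point at 100% of that stretch is not the path's end: its energy stands 7.6 kcal/mol above the minimum at the product end of the path. The step carries a reaction energy of 40.0 kcal/mol in electronic energy between the minima at the two ends of the path at B3LYP-D3(BJ)/def2-SVP in the gas phase.

How many stages does the path run through? The blind forecast that the path would run in one stage holds: the path runs in one stage.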